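`C/[N:7]=[N+:9](\C)[N-:3]C(=O)C(F)(F)F.FC(F)[C:4]#[CH:8]>>C[N:7]1[N:9](C)[N:3](C(=O)C(F)(F)F)[CH:8]=[C:4]1C(F)F`

`C/[N:7]=[N+:9](\C)[N-:3]C(=O)C(F)(F)F.C[C:4]#[CH:8]>>C[N:7]1[N:9](C)[N:3](C(=O)C(F)(F)F)[CH:8]=[C:4]1C`

The two reactions shown share their class: either one, taken from left to right as drawn, is a 1,3-dipolar cycloaddition of an azimine to an alkyne.

The two reactions differ at a single position: C4 of the alkyne bears a difluoromethyl group in the difluoromethyl member and a methyl group in the methyl member. The left-hand side of each member holds two molecules. One is the same azimine in both: a chain of three nitrogen atoms, N7, N9 and N3, with a double bond N7-N9, a formal positive charge on N9, a formal negative charge on N3, a methyl group on each of N7 and N9, and a trifluoroacetyl group on N3. The other is a terminal alkyne with the triple bond C4-C8, in which C8 carries hydrogen. The right-hand side of each member is one neutral molecule, a five-membered ring. The ring runs N7, N9, N3, C8, C4 and back to N7. In both members the right-hand side has two bonds that the left-hand side lacks: N7-C4 and N3-C8. No bond is gone between atoms bonded on the left. N7-N9 drops to a single bond, C4-C8 is a double bond on the right, and the formal charges on N9 and N3 are gone. The changed group stands directly on C4 on both sides: on the left on an alkyne carbon, on the right on the ring carbon joined to N7 and C8. This places it on an atom whose bonds change.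

Either member's reaction energy is a difference between the separate, relaxed molecules of the two sides: right-hand side less left-hand side; neither the level nor the medium changes: each number is a reaction energy at B3LYP-D3(BJ)/def2-SVP in the gas phase; two reaction energies within 1.0 kcal/mol of each other are too close to call; otherwise the more negative one is named as the lower; structures are not part of the comparison: reactants and products are those of B3LYP-D3(BJ)/def2-SVP, and so are the harmonic frequencies; zero-point correction means adding, for each molecule, the energy that its harmonic vibrations keep at absolute zero. The difluoromethyl member's reaction energy in electronic energy amounts to -68.1 kcal/mol, the methyl member's to -62.4 kcal/mol, so that the difluoromethyl member lies 5.7 kcal/mol lower. In the zero-point-corrected energy the reaction energy of the difluoromethyl member is -64.0 kcal/mol and that of the methyl member -57.8 kcal/mol; the difference comes to 6.2 kcal/mol, and the lower value belongs to the difluoromethyl member. The difference, the methyl member's reaction energy less the difluoromethyl member's, is what a formal exchange would cost or give: the methyl member's reaction forwards together with the difluoromethyl member's backwards. On going from electronic energy to the zero-point-corrected energy the reaction energy of the difluoromethyl member shifts by +4.1 kcal/mol, the one of the methyl member by +4.6 kcal/mol; that takes the difference from +5.7 kcal/mol to +6.2 kcal/mol: a change of 0.5 kcal/mol. For 570 pairs from 377 reactions of the class, the median shift of a reaction energy is 4.0 kcal/mol in size, the median change of a difference 0.2 kcal/mol; eight in ten differences change by 0.4 kcal/mol or less; ranking is possible in electronic energy for 447 pairs: in the zero-point-corrected energy the ranking comes out the same in 431, opposite in none, too close to call in 16; this pair is part of that count. For a pair of the class that was not counted, no correction is applied: the difference in electronic energy is taken over in the zero-point-corrected energy, and eight times out of ten that misses by 0.4 kcal/mol or less; of the 447 ranked pairs the ranking survives in 431; one reaction energy alone shifts by 4.0 kcal/mol in the median, at least double the 0.2 kcal/mol of a difference; the 0.4 kcal/mol reflects how the differences scatter, not how accurate the harmonic treatment is. Held against that rule, this pair's difference changes by 0.5 kcal/mol, outside the rule's 0.4 kcal/mol; the ranking is the same both times: the difluoromethyl member lies lower in electronic energy and in the zero-point-corrected energy.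

How often such an estimate holds was counted on some computed cases of the class; for further cases it may hold less often.

On the same geometries the more reliable ωB97M-V/def2-TZVP gives electronic reaction energies of -64.2 kcal/mol for the difluoromethyl member and -59.7 kcal/mol for the methyl member.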